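Two molecules, four paths. All four start from the same pair, `Br[c:8]1o[cH:5][cH:7][cH:1]1` and `C=CC(=O)[CH:2]=[CH2:9]`. I read the ring. C8 carries the bromine, C5 carries a hydrogen, and both stand next to the oxygen. C1 sits next to C8 and C7 sits next to C5. I read the partner. Its two vinyl groups are the same as drawn, so I follow one of them. C2 is bonded to the carbonyl carbon, and C9 is the methylene end.

The fork lies in the pairing of these ends. On the meta paths, C8-C9 forms and C5-C2 forms. The endo meta path is `Br[c:8]1o[cH:5][cH:7][cH:1]1.C=CC(=O)[CH:2]=[CH2:9]>>C=CC(=O)[C@@H:2]1[C@H:5]2O[C@:8](Br)([CH:1]=[CH:7]2)[CH2:9]1`, and the exo meta path is `Br[c:8]1o[cH:5][cH:7][cH:1]1.C=CC(=O)[CH:2]=[CH2:9]>>C=CC(=O)[C@@H:2]1[C@@H:5]2O[C@@:8](Br)([CH:1]=[CH:7]2)[CH2:9]1`. On the ortho paths, C8-C2 forms and C5-C9 forms. The endo ortho path is `Br[c:8]1o[cH:5][cH:7][cH:1]1.C=CC(=O)[CH:2]=[CH2:9]>>C=CC(=O)[C@@H:2]1[C@@:8]2(Br)O[C@H:5]([CH:7]=[CH:1]2)[CH2:9]1`, and the exo ortho path is `Br[c:8]1o[cH:5][cH:7][cH:1]1.C=CC(=O)[CH:2]=[CH2:9]>>C=CC(=O)[C@@H:2]1[C@:8]2(Br)O[C@@H:5]([CH:7]=[CH:1]2)[CH2:9]1`.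

The rest is common ground. Two bonds form on every path. C1-C7 rises to a double bond. C8-C1 drops to a single bond, and C7-C5 drops to a single bond. C2-C9 drops to a single bond as well. The reacting atoms form a ring of six atoms at each transition state, and in all four the carbonyl group is s-cis to the reacting C2-C9 double bond.

I fix one term now: by bond order is meant the Wiberg bond order in the IAO basis, at B3LYP-D3(BJ)/def2-SVP. Then I set my questions. How long are the two new bonds at each transition state, and how far have they come? Which of the two has come further? What barrier does each path have? Can any of the paths be told apart by its barrier?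

I take the endo meta path. The optimised structure has C8-C9 at 1.91 Å and C5-C2 at 2.50 Å at the transition state of the endo meta path. In the calculation, the two forming bonds have made 41% of their change in bond order on average. I note that and move on.

The pairing stays and the name changes: exo meta. Its saddle point has C8-C9 at 1.96 Å and C5-C2 at 2.38 Å at the transition state of the exo meta path. Here, the two forming bonds have made 43% of their change in bond order on average.

Now I switch the pairing. C8 now bonds to C2, and C5 bonds to C9. The endo ortho structure has C8-C2 at 2.57 Å and C5-C9 at 1.88 Å at the transition state of the endo ortho path. Computed for this path, the two forming bonds have made 41% of their change in bond order on average.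

One path remains, exo ortho. Its optimised structure has C8-C2 at 2.51 Å and C5-C9 at 1.91 Å at the transition state of the exo ortho path. For this one, the two forming bonds have made 42% of their change in bond order on average.

I have the geometries, and I turn to the energies. What follows is electronic energy at ωB97M-V/def2-TZVP on geometries from B3LYP-D3(BJ)/def2-SVP in the gas phase wherever nothing else is named, with each barrier counted from the separated molecules. In the calculation, in rising order of the barrier in electronic energy above the separated molecules at ωB97M-V/def2-TZVP//B3LYP-D3(BJ)/def2-SVP in the gas phase: the endo ortho path, 15.0 kcal/mol, and the endo meta path, 15.5 kcal/mol, about the same; the exo meta path, 17.3 kcal/mol, and the exo ortho path, 18.0 kcal/mol, about the same.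

I look at the two endo paths as a pair. The barrier in electronic energy above the separated molecules at ωB97M-V/def2-TZVP//B3LYP-D3(BJ)/def2-SVP in the gas phase of the endo meta path and that of the endo ortho path lie 0.5 kcal/mol apart, which counts as about the same. For this pair I write down one verdict: the endo ortho path and the endo meta path lie too close to name a winner.

Then I hold each exo path against the endo ortho path. The barrier in electronic energy above the separated molecules at ωB97M-V/def2-TZVP//B3LYP-D3(BJ)/def2-SVP in the gas phase of the exo meta path lies 2.3 kcal/mol above that of the endo ortho path. The barrier in electronic energy above the separated molecules at ωB97M-V/def2-TZVP//B3LYP-D3(BJ)/def2-SVP in the gas phase of the endo ortho path lies 3.0 kcal/mol below that of the exo ortho path. Over all four paths, the calculation has a range of 3.0 kcal/mol between the lowest and the highest value of the barrier in electronic energy above the separated molecules at ωB97M-V/def2-TZVP//B3LYP-D3(BJ)/def2-SVP in the gas phase in the series.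

I go back to the transition states, one question at a time. Where on the path do they sit? The transition state is central in all four paths.

Which new bond has come further on the meta paths? At the transition state of the endo meta path, C8-C9 is further along than C5-C2, and at the transition state of the exo meta path, C5-C2 is less advanced than C8-C9.

I ask the same for the ortho paths. At the transition state of the endo ortho path, C5-C9 is further along than C8-C2, and C5-C9 is further along than C8-C2 at the transition state of the exo ortho path.

How evenly are the two bonds made on each path? The calculation settles that too: in rising order of the synchronicity at the transition state: the endo ortho path, 0.54; the exo ortho path, 0.62, and the endo meta path, 0.63, about the same; the exo meta path, 0.73.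

One quantity is left, the energy of the products against the starting pair. What does each path release? Across the series, in rising order of the reaction energy in electronic energy between the separate, relaxed molecules of the two sides at ωB97M-V/def2-TZVP//B3LYP-D3(BJ)/def2-SVP in the gas phase: the endo ortho path, -17.8 kcal/mol, and the endo meta path, -17.7 kcal/mol, and the exo meta path, -17.6 kcal/mol, and the exo ortho path, -17.0 kcal/mol, about the same.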